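`C[C:8](=[O:7])[CH2:9][B:5](c1ccncc1)c1ccncc1>>C[C:8]([O:7][B:5](c1ccncc1)c1ccncc1)=[CH2:9]`

`CC[B:5](CC)[CH2:9][C:8](C)=[O:7]>>CC[B:5](CC)[O:7][C:8](C)=[CH2:9]`

The two reactions drawn here belong to one class: read from left to right, each is a 1,3-shift of boron from carbon to oxygen in an alpha-boryl ketone.

The single change between the two structures is the group on B5: two 4-pyridyl groups in the 4-pyridyl member, two ethyl groups in the ethyl member. Everything else in the drawings is common to both. Each reactant is a ketone whose carbonyl carbon C8 bears a methyl group and the double-bonded oxygen O7, and whose other neighbour is the methylene carbon C9. C9 is bonded to B5, and B5 carries the two varied groups as its remaining substituents. In both reactions B5-O7 forms and B5-C9 breaks, so boron passes from carbon to oxygen. In the same step C8-O7 drops to a single bond and C9-C8 rises to a double bond. The varied groups sit directly on B5, the atom that takes up one bond and gives up another, and their own bonds to B5 are drawn alike on both sides. In the 4-pyridyl member each is a six-membered ring with one nitrogen, bonded to B5 through the ring carbon opposite that nitrogen, so the nitrogen stands further off from the reacting atoms. In the ethyl member each is a two-carbon chain bonded to B5 through its methylene carbon. Each product is a boron enolate: O7 links B5 to C8, and C8 bears the methyl group and a terminal methylene, C9.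

The geometries come from the gas phase for both media; which barrier is the lower is said only for gaps over 1.0 kcal/mol; both members' barriers are counted from the reactant at its lowest located minimum; the kind of energy and the level stay the same throughout: electronic energy, at B3LYP-D3(BJ)/def2-SVP. The 4-pyridyl member's barrier stands at 8.8 kcal/mol and the ethyl member's at 10.0 kcal/mol in the gas phase; between the two lies a gap of 1.2 kcal/mol, the 4-pyridyl member being the lower. In a conductor-like polarizable continuum model of toluene one finds a barrier of 8.3 kcal/mol for the 4-pyridyl member and of 10.5 kcal/mol for the ethyl member: the 4-pyridyl member has the lower barrier, by 2.2 kcal/mol. With the change of medium the 4-pyridyl member's barrier moves by -0.5 kcal/mol and the ethyl member's by +0.5 kcal/mol; with its sign, as the ethyl member's barrier less the 4-pyridyl member's, the gap reads +1.2 kcal/mol and then +2.2 kcal/mol: a move of 1.0 kcal/mol. With 30 pairs of 35 reactions of this class counted, a barrier's move has a median size of 0.5 kcal/mol, a gap's move one of 0.3 kcal/mol, and eight of ten gaps move by no more than 0.8 kcal/mol; the order that is called in the gas phase, in 23 pairs, stands in the conductor-like model of toluene in 22, is turned round in none and is too close to call in 1; the class's count takes in this pair too. If a further pair of this class is in question, the gap in the conductor-like model of toluene is estimated as the gap in the gas phase, plus or minus 0.8 kcal/mol in eight cases of ten; a barrier by itself moves by 0.5 kcal/mol in the median, more than a gap (0.3 kcal/mol) but less than twice as far; what is counted is what the change of medium does to a pair's gap, not the error of the continuum model. This pair's gap moves by 1.0 kcal/mol, beyond the allowance of 0.8 kcal/mol; the 4-pyridyl member has the lower barrier in the gas phase and in the conductor-like model of toluene alike: the order holds.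

How often such an estimate holds was counted on some computed cases of the class; for further cases it may hold less often.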